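`CO[C:5]([O:6][CH2:2][C:7](C)=[CH2:1])=[S:4]>>CO[C:5](=[O:6])[S:4][CH2:1][C:7](C)=[CH2:2]`

`CO[C:5]([O:6][CH2:2][C:7](c1ccccc1)=[CH2:1])=[S:4]>>CO[C:5](=[O:6])[S:4][CH2:1][C:7](c1ccccc1)=[CH2:2]`

Each of the two reactions drawn here, read from left to right, is a [3,3] rearrangement of an O-allylic thiono compound to the S-allylic thiolo compound, drawn as one step.

One change between the two: the methyl member has a methyl group on C7, the phenyl member a phenyl group on that atom. The rest of the drawing is common to both. Each reactant is built around C5, which is double-bonded to S4 and singly bonded to a methoxy group and to O6. From O6 the allylic chain runs to the methylene carbon C2, then to C7, then through a double bond to the terminal methylene carbon C1. In both members S4-C1 forms and O6-C2 breaks. Alongside these, C5-O6 rises to a double bond, S4-C5 drops to a single bond, C2-C7 rises to a double bond and C7-C1 drops to a single bond. Worth keeping straight: the varied group stands on C7, an atom that neither gains nor loses a bond partner. It is directly attached to C1 and to C2, the two carbons at the bonds that form and break. Each product has S4 as the link between C5 and C1, with C5 now a carbonyl carbon holding O6 and the methoxy group. The chain ends in C2 as a terminal methylene, and the methyl or phenyl group is still on C7.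

Every barrier below is an electronic energy at B3LYP-D3(BJ)/def2-SVP; a gap is called only where it is larger than 1.0 kcal/mol; the energies in both media rest on the geometries optimised in the gas phase; the two barriers have the same kind of zero: the reactant at its lowest located minimum.

In the gas phase one finds a barrier of 27.8 kcal/mol for the methyl member and of 23.7 kcal/mol for the phenyl member; the phenyl member's is the lower by 4.1 kcal/mol.

In a conductor-like polarizable continuum model of toluene, the methyl member has a barrier of 26.6 kcal/mol and the phenyl member one of 23.4 kcal/mol, a gap of 3.2 kcal/mol with the phenyl member as the lower.

The barriers move by -1.2 kcal/mol for the methyl member and by -0.3 kcal/mol for the phenyl member between the gas phase and the conductor-like model of toluene; taken as the phenyl member's barrier less the methyl member's, the gap is -4.1 kcal/mol in the gas phase and -3.2 kcal/mol in the conductor-like model of toluene, a move of 0.9 kcal/mol.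

For the 155 pairs counted in this class, which 135 reactions make up, by size, the median move is 0.9 kcal/mol for a barrier and 0.3 kcal/mol for a gap, and eight gaps of ten move by 0.7 kcal/mol or less; the order that is called in the gas phase, in 83 pairs, stands in the conductor-like model of toluene in 76, is turned round in none and is too close to call in 7; this pair is one of those counted.

Should a further pair of this class come up, the gap in the gas phase carries over to the conductor-like model of toluene as it is, within 0.7 kcal/mol in eight cases of ten; a single barrier is another matter: its median move, 0.9 kcal/mol, is at least twice the gap's, 0.3 kcal/mol; how true the continuum model is lies outside these numbers.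

This pair's gap moves by 0.9 kcal/mol, beyond the allowance of 0.7 kcal/mol; and the order stands: the lower barrier is the phenyl member's in the gas phase and in the conductor-like model of toluene.

How often such an estimate holds was counted on some computed cases of the class; for further cases it may hold less often.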